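`c1cccc(c1)N(C(=O)CCl)[C:6](=[CH2:4])c1ccccc1.C1C[CH:9]CCC1`

B: At the transition state of this addition, how far is C9 from C4?

A: Take the structures in hand: `c1cccc(c1)N(C(=O)CCl)[C:6](=[CH2:4])c1ccccc1.C1C[CH:9]CCC1>>[C:6]([CH2:4][CH:9]1CCCCC1)(c1ccccc1)N(c1ccccc1)C(=O)CCl`

A: The drawing shows an attack of a carbon radical at the methylene end of a vinyl arene.

B: Which bonds have to change?

A: One bond forms, C4-C9, and no bond breaks. C4-C6 falls to a single bond.

B: What sits on the reacting atoms?

A: In the substrate, C4 carries two hydrogens and is bonded to C6. C6 bears a phenyl ring and the nitrogen, and that nitrogen carries a second phenyl ring and a chloroacetyl group. C9 belongs to the six-membered ring of the cyclohexyl radical and carries one hydrogen. In the product, C6 is the radical carbon, bonded to C4, the nitrogen and its phenyl ring.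

B: Back to my question, then. And what does C4-C6 look like in that same structure?

A: The calculation places C4-C9 at 2.33 Å at the saddle point, with C4-C6 measuring 1.35 Å in the transition state.

B: And on either side of it?

A: The optimised structures have C4-C6 measuring 1.33 Å at the start of the path and C4-C6 at 1.50 Å at the path's end, beside C4-C9 measuring 1.55 Å at the path's product end.

B: How high is the climb?

A: To set the scale, the zero is the two partners' complex, with gas-phase free energy (298 K, 1 atm, low modes after Grimme). The source of energies and geometries is OrbMol v2 (a neural network potential). The addition of the cyclohexyl radical to the substrate has a barrier of 6.1 kcal/mol. Just one starting arrangement and conformer of the partners was followed.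

B: Where does the step finish?

A: The calculation assigns it a reaction energy of -26.5 kcal/mol, between the minima at either end. The potential approximates ωB97M-V/def2-TZVPD.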